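`C[C@@H:7]1[O:1][CH:5]=[C:4]1c1ncco1`

The bonds at stake are O1-C7, O1-C5, C4-C7 and C5-C4, all in this one reaction: `C[C@@H:7]1[O:1][CH:5]=[C:4]1c1ncco1>>C/[CH:7]=[C:4](/c1ncco1)[CH:5]=[O:1]`. The step drawn here, read from left to right, is a four-electron ring opening of a 2H-oxete.

The reactant, `C[C@@H:7]1[O:1][CH:5]=[C:4]1c1ncco1`, is built on a four-membered ring of one oxygen and three carbons. Going round the ring, C7 is bonded to O1, O1 to C5, C5 to C4 by the ring's double bond, and C4 back to C7. C7 is the one saturated ring carbon: it carries a methyl group and a hydrogen, and it is a stereocentre. C5 carries a hydrogen. C4 carries the oxazole ring, attached through the carbon that lies between the nitrogen and the oxygen of that ring. The oxazole ring and the methyl group are unchanged across the arrow.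

The one bond that has to break is O1-C7, the single bond between the ring oxygen and the carbon with the methyl group. O1-C5 rises to a double bond. C4-C7 rises to a double bond. C5-C4 drops to a single bond. Every pair of atoms bonded in the product is already bonded in the reactant, and each hydrogen stays on its carbon.

What is new in the product, `C/[CH:7]=[C:4](\[CH:5]=[O:1])c1ncco1`, is an open chain with two double bonds: C5 is now an aldehyde carbon doubly bonded to O1, and C7 and C4 share a carbon-carbon double bond. The stereocentre at C7 is gone, and as drawn the methyl group and C5 stand on one side of that new double bond.

Both barriers are electronic energies in the gas phase, counted from the reactant at its lowest located minimum, on geometries from B3LYP-D3(BJ)/def2-SVP. -0.6 kcal/mol: by so much this step's barrier moves from B3LYP/def2-SVP, 28.8 kcal/mol, to B3LYP-D3(BJ)/def2-SVP, 28.2 kcal/mol. That move has a median of -0.5 kcal/mol in its class (206 steps computed alike) and runs from -0.9 kcal/mol to 0.0 kcal/mol in eight of ten: this step lies inside that span. The class's median move, -0.5 kcal/mol, is small: what counts on a next step of this class computed alike is the allowance: the barrier at B3LYP/def2-SVP with the median added came within 0.5 kcal/mol of the barrier at B3LYP-D3(BJ)/def2-SVP in eight of ten or more of these steps. On this step itself 28.8 kcal/mol with the median added gives 28.3 kcal/mol, 0.1 kcal/mol from the 28.2 kcal/mol at B3LYP-D3(BJ)/def2-SVP: within that allowance.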